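Step to keep straight: `CC(=O)SCCC(=O)N1C[C@@H]2CCCC[C@H]2[CH:9]1.COC(=O)[CH:4]=[CH2:7]>>COC(=O)[CH:4][CH2:7][C@@H:9]1[C@@H]2CCCC[C@H]2CN1C(=O)CCSC(C)=O`. In the substrate, C9 is a ring carbon with one hydrogen and an unpaired electron, bonded to the amide nitrogen and to a ring-fusion carbon. The nitrogen-containing ring has five atoms and is fused to a six-membered carbon ring. The thioester chain hangs on the amide carbonyl. In the methyl acrylate, C7 is the methylene end of the alkene and C4 carries the methyl ester group.

What happens here is an attack of a carbon radical on an alkene bearing an acceptor group.

C9-C7 forms and C7-C4 becomes a single bond. The product carries the unpaired electron on C4.

The forecaster reasoned that the amide nitrogen would stabilise the radical at C9 and leave it moderately nucleophilic. That radical should interact well with the low-lying acceptor orbital of the acrylate, and some charge should flow towards the acrylate to help the barrier. A sigma bond replacing a pi bond should make the step clearly exothermic, and the transition state should then be early with a long forming bond. The forecaster expected the stabilised radical to keep the electronic climb down, and it expected an entropy cost on top in free energy.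

Now the saddle point. The calculation places C9-C7 at 2.29 Å in the transition state, and the same structure has C7-C4 at 1.36 Å at the saddle. The guess of 2.30 Å for C9-C7 lay 0.01 Å too long. Beside these stand C7-C4 at 1.33 Å at the reactant end, then C7-C4 at 1.48 Å at the path's end with C9-C7 at 1.55 Å at the path's end.

How high is it? Gas-phase free energy (298 K and 1 atm, low modes after Grimme) is meant, counted from the partners' complex. The origin of the energies and structures is a neural network potential, OrbMol v2. The step needs a barrier of 9.2 kcal/mol. The blind guess of 9.0 kcal/mol for the barrier proved 0.2 kcal/mol too low. The step closes with a -14.7 kcal/mol reaction energy from the first minimum to the last. The barrier is counted from one arrangement and conformer of the partners, and a lower one may exist. The potential imitates ωB97M-V/def2-TZVPD.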